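Which bond goes when this four-membered ring opens, and how high is the barrier?

Let us start with the drawing, where the reaction stands with its atoms labelled: `CO[C@H:4]1[CH:5]=[C:7](Cl)[C:6]1=O>>CO/[CH:4]=[CH:5]/[C:7](Cl)=[C:6]=O`. Take the left side and walk around the ring. C4 carries a methoxy group and one hydrogen, and it is a stereocentre. On one side of C4 stands C6, the carbonyl carbon, which carries the ring's ketone oxygen. On the other side stands C5, which carries one hydrogen. C7 carries the chlorine, and it closes the ring by its links to C5 and C6. The ring thus holds four carbons and one carbon-carbon double bond, and the reactant is a cyclobutenone.

Now look at the right side. The ring is gone, and an open chain runs from the methoxy group through C4, C5 and C7 to C6, and ends at the oxygen. The chlorine still stands on C7, and the methoxy group still stands on C4. Every atom of the left side is present on the right, so the two structures are isomers. The end of the chain is a ketene, with C6 doubly bonded to both C7 and the oxygen, and the double bond between C4 and C5 is drawn trans.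

Comparing the two drawings tells us what must change. C6-C4 breaks, and this is the one bond lost. No new link appears between atoms that were apart. C5-C4 rises to a double bond. C7-C5 drops to a single bond. C6-C7 rises to a double bond. What remains is the height of the saddle point between these two structures.

Each number in a solvent rests on single points at the gas-phase geometries, in electronic energy at B3LYP-D3(BJ)/def2-SVP, and is set against the gas phase; the barrier is counted from the minimum at the reactant end of the path; up to 0.5 kcal/mol counts as about the same. For this ring opening, the calculation finds a barrier of 21.7 kcal/mol in the gas phase. In acetonitrile the conductor-like model raises the barrier by 0.6 kcal/mol and SMD raises it by 1.1 kcal/mol. In toluene the conductor-like model raises the barrier by 0.3 kcal/mol and SMD raises it by 0.8 kcal/mol: the first counts as about the same as in the gas phase. In the conductor-like model the barrier comes out about the same in acetonitrile and in toluene: 0.3 kcal/mol apart. Charges are IAO charges. The labelled atoms are the four ring carbons as drawn, C4, C5, C6 and C7: at them C6-C4 breaks, C5-C4 rises to a double bond, C7-C5 drops to a single bond and C6-C7 rises to a double bond. Signs aside, the labelled atoms bear about as much charge at the transition state as at the reactant end of the path. In every 100 steps computed alike whose labelled atoms bear about as much charge, signs aside, at the transition state, acetonitrile in the conductor-like model lowers the barrier in 51, raises it in 16 and leaves it about the same in 33: this step belongs to the 16 with the higher barrier; in SMD acetonitrile raises this step's barrier.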